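Both paths start from the same ring, drawn as `C[Si](C)(C)C[C:2]1=[CH:7][CH2:4][N:8]=[N:5][C@@H:6]1C` on the Z-alkene path and as `C[Si](C)(C)C[C:2]1=[CH:7][CH2:4][N:8]=[N:5][C@H:6]1C` on the E-alkene path. A sceptic reads the two drawings atom by atom before accepting that claim. Each has six ring atoms in the order C2, C7, C4, N8, N5, C6, with C2 carrying the trimethylsilylmethyl group and C6 carrying a methyl group. The two drawings carry the same atoms and the same connections, and they part at one mark: the stereo sense at C6. They are mirror images, but the hand drawn is arbitrary, since either enantiomer can take either path.

Which bonds have to change? On both paths C6-N5 breaks and C4-N8 breaks, and the two nitrogen atoms leave as `N#N`. C6-C2 rises to a double bond, C7-C4 rises to a double bond, and C2-C7 drops to a single bond. The list of bonds is therefore one list for both paths, and the fork lies in the arrangement about the new double bond at C6-C2. One path ends in `C=C/C(=C/C)C[Si](C)(C)C`, the Z-alkene, and the other in `C=C/C(=C\C)C[Si](C)(C)C`, the E-alkene.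

Three things now have to be known. How far has a breaking bond come at each transition state? How high is each barrier? And where, if anywhere, do the two transition states differ?

Before any bond is judged, the yardstick has to be stated: by bond order is meant the Wiberg bond order in the IAO basis, by charge the IAO charge, at B3LYP-D3(BJ)/def2-SVP. Start on the Z-alkene path with the bond to the ring methylene carbon: C4-N8 stands at 36% of its change in bond order at the Z-alkene transition state. The E-alkene path has its own figure for that bond: C4-N8 stands at 42% of its change in bond order at the E-alkene transition state.

A percentage tells nothing about the energy of a structure, so the next thing to establish is the height of each saddle point. The convention has to stand in the open beforehand: the level is ωB97M-V/def2-TZVP//B3LYP-D3(BJ)/def2-SVP in the gas phase and the energies are given in electronic energy, unless something else is named; a barrier is counted from the reactant at its lowest located minimum. With that settled, the two paths can be set side by side: from the Z-alkene path to the E-alkene path the barrier in electronic energy above the reactant at its lowest located minimum at ωB97M-V/def2-TZVP//B3LYP-D3(BJ)/def2-SVP in the gas phase goes up by 5.0 kcal/mol, from 12.2 kcal/mol to 17.2 kcal/mol. For the fork as a whole, the Z-alkene path is favoured over the E-alkene path, of the paths computed.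

A gap between two barriers is one number, and a careful reader asks next what differs in the structures behind it. Does one breaking bond run out in front of the other on either path? In the calculation, at the Z-alkene transition state, C6-N5 and C4-N8 are about equally far along. For the second path, at the E-alkene transition state, C4-N8 and C6-N5 are about equally far along.

Then the two saddle points go side by side, one bond at a time. Does C4-N8 stand at one place on both paths? The share of its change in bond order that C4-N8 has made at the E-alkene transition state, 42%, is larger than that at the Z-alkene transition state, 36%. And what of the other breaking bond, and of the charges on the four atoms that lose these bonds? The two paths are about the same in the share of its change in bond order that C6-N5 has made, the charge on C6, the charge on C4, the charge on N8 and the charge on N5, all at the transition state.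

Two checks remain. How do the two reactions compare once the nitrogen has left and each side has relaxed? The reaction energy in electronic energy between the separate, relaxed molecules of the two sides at ωB97M-V/def2-TZVP//B3LYP-D3(BJ)/def2-SVP in the gas phase on the Z-alkene path, -35.7 kcal/mol, is lower than that on the E-alkene path, -33.8 kcal/mol. And what do the barriers come to on the level used for the geometries? The barrier in electronic energy above the reactant at its lowest located minimum at B3LYP-D3(BJ)/def2-SVP in the gas phase on the Z-alkene path, 8.9 kcal/mol, is lower than that on the E-alkene path, 13.0 kcal/mol.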